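`CC(C)[C:7]#[N+:9][O-:3].C1[CH:5]=[CH:4]1`

Five atoms carry the change: C7, N9 and O3 of `CC(C)[C:7]#[N+:9][O-:3]`, and C5 and C4 of `C1[CH:5]=[CH:4]1`. At the saddle point these reacting atoms form a ring of five, closed by two contacts, C7-C5 and O3-C4.

What do the drawn structures say about the bonds? C7-C5 forms and O3-C4 forms, one at each end of the three-atom chain. The C7-N9 triple bond is drawn as a double bond in `CC(C)[C:7]1=[N:9][O:3][C@H:4]2C[C@@H:5]12`. C5-C4 drops to a single bond. In the reactant N9 carries a formal positive charge and O3 a formal negative one, and the product is drawn with neither. The isopropyl group stays on C7 throughout, and the methylene carbon of the three-membered carbocycle stays attached to both C5 and C4, so the product has two rings sharing the C5-C4 edge.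

How high is the saddle point, and how much energy is set free once both bonds are closed? An energy needs a convention, and here the level is B3LYP-D3(BJ)/def2-SVP in the gas phase and the energies are given in electronic energy, unless something else is named; a barrier is counted from the separated molecules. For the geometry's own level, the optimised structures yield a barrier of 5.0 kcal/mol in electronic energy above the separated molecules at B3LYP-D3(BJ)/def2-SVP in the gas phase. Going on to the product, the same structures yield a reaction energy in electronic energy between the separate, relaxed molecules of the two sides at B3LYP-D3(BJ)/def2-SVP in the gas phase that comes to -69.0 kcal/mol.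

What does the number become when the saddle point and the minima are kept and only the level of the energy is exchanged? The level named next keeps the first functional. A single point on each structure gives a barrier of 10.2 kcal/mol in electronic energy above the separated molecules at B3LYP/6-31G(d)//B3LYP-D3(BJ)/def2-SVP in the gas phase. Against the geometry's own level, in electronic energy in the gas phase, the change from B3LYP-D3(BJ)/def2-SVP to B3LYP/6-31G(d)//B3LYP-D3(BJ)/def2-SVP raises the barrier, counted from the separated molecules, by 5.2 kcal/mol. The product side has a reaction energy in electronic energy between the separate, relaxed molecules of the two sides at B3LYP/6-31G(d)//B3LYP-D3(BJ)/def2-SVP in the gas phase that comes to -66.5 kcal/mol.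

And with the other functional in the basis set of the geometry? The calculation finds a barrier of 5.2 kcal/mol in electronic energy above the separated molecules at PBE0-D3(BJ)/def2-SVP//B3LYP-D3(BJ)/def2-SVP in the gas phase. As for the shift, in electronic energy in the gas phase, the change from B3LYP-D3(BJ)/def2-SVP to PBE0-D3(BJ)/def2-SVP//B3LYP-D3(BJ)/def2-SVP moves the barrier, counted from the separated molecules, by 0.1 kcal/mol, which counts as about the same. For the whole step there is a reaction energy in electronic energy between the separate, relaxed molecules of the two sides at PBE0-D3(BJ)/def2-SVP//B3LYP-D3(BJ)/def2-SVP in the gas phase that comes to -76.1 kcal/mol.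

What remains is that second functional with the last basis set. The step as a whole comes out with a reaction energy in electronic energy between the separate, relaxed molecules of the two sides at PBE0-D3(BJ)/def2-TZVP//B3LYP-D3(BJ)/def2-SVP in the gas phase that comes to -73.3 kcal/mol. The saddle point has a barrier of 7.1 kcal/mol in electronic energy above the separated molecules at PBE0-D3(BJ)/def2-TZVP//B3LYP-D3(BJ)/def2-SVP in the gas phase. Set beside the starting level, in electronic energy in the gas phase, the change from B3LYP-D3(BJ)/def2-SVP to PBE0-D3(BJ)/def2-TZVP//B3LYP-D3(BJ)/def2-SVP raises the barrier, counted from the separated molecules, by 2.1 kcal/mol.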